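`C1CC12[CH:9]=[CH:4][CH:7]=[CH:2]2.C[C:6](C1CC1)=[S:5]`

The bonds to be made in this step are C9-C6 and C2-S5, and the reaction as drawn is `C1CC12[CH:9]=[CH:4][CH:7]=[CH:2]2.C[C:6](C1CC1)=[S:5]>>C[C@@:6]1(C2CC2)[C@H:9]2C3(CC3)[C@H:2]([CH:7]=[CH:4]2)[S:5]1`. As drawn, from left to right, this step is a hetero-Diels-Alder reaction of a diene with a thiocarbonyl compound. C9 and C2 are the two ends of the diene in the five-membered ring, and both are attached to the spiro carbon, which also belongs to a cyclopropane ring. C6 and S5 are the two atoms of the thiocarbonyl group, and C6 carries a methyl group and a cyclopropyl group. Other bonds change in the drawing as well. C6-S5 drops to a single bond. C9-C4 and C7-C2 each drop to a single bond, while C4-C7 rises to a double bond.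

The saddle point and the minima on both sides were optimised at B3LYP-D3(BJ)/def2-SVP. At that saddle point the reacting atoms form a ring of six atoms, and the shape is endo, with cyclopropyl as the reference group. How high is this saddle point? What number do other levels give on the same structures? And what does the reaction energy come to at each level?

Unless something else is named, barriers are counted from the separated molecules and given in electronic energy, in the gas phase, at B3LYP-D3(BJ)/def2-SVP. For the geometry's own level, the calculation places the saddle point at a barrier of 8.2 kcal/mol above the separated molecules, in electronic energy at B3LYP-D3(BJ)/def2-SVP in the gas phase. A single point on those structures yields a barrier of 9.8 kcal/mol above the separated molecules, in electronic energy at PBE0-D3(BJ)/def2-TZVP//B3LYP-D3(BJ)/def2-SVP in the gas phase. A second single point on them returns a barrier of 12.5 kcal/mol above the separated molecules, in electronic energy at ωB97X-D/def2-SVP//B3LYP-D3(BJ)/def2-SVP in the gas phase.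

Now the two sides of the step. The geometry's own level assigns the reaction a -18.2 kcal/mol reaction energy between the separate, relaxed molecules of the two sides, in electronic energy at B3LYP-D3(BJ)/def2-SVP in the gas phase. The first single point assigns it a -22.1 kcal/mol reaction energy between the separate, relaxed molecules of the two sides, in electronic energy at PBE0-D3(BJ)/def2-TZVP//B3LYP-D3(BJ)/def2-SVP in the gas phase. The second assigns it a -23.4 kcal/mol reaction energy between the separate, relaxed molecules of the two sides, in electronic energy at ωB97X-D/def2-SVP//B3LYP-D3(BJ)/def2-SVP in the gas phase.

There remain the shifts of the barrier against the level of the geometry, taken in the same order. Going from B3LYP-D3(BJ)/def2-SVP to PBE0-D3(BJ)/def2-TZVP//B3LYP-D3(BJ)/def2-SVP, in electronic energy in the gas phase, raises the barrier, counted from the separated molecules, by 1.6 kcal/mol. In the second case, going from B3LYP-D3(BJ)/def2-SVP to ωB97X-D/def2-SVP//B3LYP-D3(BJ)/def2-SVP, in electronic energy in the gas phase, raises the barrier, counted from the separated molecules, by 4.3 kcal/mol.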